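The forecaster could see the drawn structures, the list of bonds that change, and the method to be used; it could see no energy, no length and no bond order. The starting material is `N/[C:5](O)=[C:6](\N)[CH:7]=[O:3]`, an open chain in which C5 carries an amino and a hydroxyl group, C6 carries a second amino group, and C7 is the aldehyde carbon bonded to O3. The product is `N[C:6]1=[CH:7][O:3][C:5]1(N)O`, a four-membered ring. To get there, C5-O3 forms, C5-C6 drops to a single bond, C6-C7 rises to a double bond, and C7-O3 drops to a single bond.

The forecaster reasoned that the open chain is stabilised by conjugation running from the heteroatom groups on C5 and C6 through to the aldehyde, though it was mistaken about the amino group on C6, which is only cross-conjugated with the aldehyde. It expected ring closure to destroy that conjugation and to give a small, unfavourable ring in exchange, so the barrier should be high. The forecaster thought that the heteroatoms gathered on C5 would steady the cationic character developing there. It also thought that the amino group on C6 would help the neighbouring carbon-carbon bond take on its double-bond character, and that these effects would take something off the barrier. The forecaster judged the step to be endothermic, so the transition state should look like the product. It pictured a ring close to finished at that point, and it expected the new carbon-oxygen contact to be stretched beyond a normal single bond yet well inside a nonbonded distance.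

Now to the calculated geometry, starting with the bond that closes the ring. The optimised saddle point, where the reacting atoms form a ring of four atoms, has C5-O3 measuring 1.86 Å at the transition state; the forecast of 1.90 Å for C5-O3 was 0.04 Å too long, which counts as a hit. At the far side of the saddle the calculation finds C5-O3 measuring 1.51 Å at the product end of the path.

How far have the bonds come at the top? One convention is needed here: by bond order is meant the Wiberg bond order in the IAO basis, by charge the IAO charge, at B3LYP-D3(BJ)/def2-SVP. The new bond shows a C5-O3 bond order of 0.46 at the transition state, and C5-O3 has made 55% of its change in bond order. Around the rest of the ring there is a C5-C6 bond order of 0.94, a C6-C7 bond order of 1.63 and a C7-O3 bond order of 1.21. The path runs in one stage. On where the saddle point lies along that path, the blind forecast that the transition state would be late does not hold: the saddle point is central.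

The charges on the two atoms being joined can be followed as well. The chain starts with 0.40 e on C5 at the reactant end of the path and -0.47 e on O3. At the top of the path the same atoms carry 0.46 e on C5 at the transition state and -0.53 e on O3.

That leaves the energies. For these, the level is ωB97M-V/def2-TZVP//B3LYP-D3(BJ)/def2-SVP in the gas phase and the energies are given in electronic energy, unless something else is named; a barrier is counted from the minimum at the reactant end of the path. Across the whole step the computed change is a 41.4 kcal/mol reaction energy in electronic energy between the minima at the two ends of the path at ωB97M-V/def2-TZVP//B3LYP-D3(BJ)/def2-SVP in the gas phase. The climb to the saddle point is a barrier in electronic energy above the minimum at the reactant end of the path at ωB97M-V/def2-TZVP//B3LYP-D3(BJ)/def2-SVP in the gas phase that comes to 47.7 kcal/mol. The blind forecast of 37.0 kcal/mol for the barrier in electronic energy above the minimum at the reactant end of the path at ωB97M-V/def2-TZVP//B3LYP-D3(BJ)/def2-SVP in the gas phase was 10.7 kcal/mol too low.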